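`C[C:8](=[O:7])[C:3](c1ncco1)=[C:4]=[O:9].CO[C:10]#[CH:2]`

An acetyl group and an oxazole ring sit next to the reacting ketene carbon C4 in `C[C:8](=[O:7])[C:3](c1ncco1)=[C:4]=[O:9]`: both stand on C3, the other carbon of the ketene unit, and the acetyl oxygen O7 is the second reacting atom of this molecule. A methoxy group sits on the alkyne carbon C10 of `CO[C:10]#[CH:2]`, and the other alkyne carbon, C2, is terminal and bears hydrogen. The one product is `CO[c:10]1[o:7][c:8](C)[c:3](-c2ncco2)[c:4](=[O:9])[cH:2]1`. The step drawn here, read from left to right, is a [4+2] cycloaddition of an alpha-oxoketene with an alkyne to a 4H-pyran-4-one. The ketene partner supplies a chain of four atoms, O7, C8, C3 and C4, and the alkyne supplies two, C10 and C2. The product molecule contains a six-membered ring with one oxygen atom in it, and the oxazole ring is a substituent on that ring. Two bonds form: O7-C10 joins the acetyl oxygen to the carbon with the methoxy group, and C4-C2 joins the ketene carbon to the terminal alkyne carbon. No bond breaks as drawn; the remaining changes are changes of bond order. Written with localised bonds, the product shows these: O7-C8 drops to a single bond, C8-C3 rises to a double bond, and C3-C4 drops to a single bond. C10-C2, a triple bond in the alkyne, is a double bond in the ring. O7 is now the ring oxygen, and C4 is the ring's carbonyl carbon, with O9 as its oxygen. Throughout this class two molecules become one; both reaction energies are differences between the separate, relaxed molecules of the two sides, product side less reactant side; the level is B3LYP-D3(BJ)/def2-SVP in the gas phase, for geometries and harmonic frequencies too. This step has an electronic reaction energy of -76.0 kcal/mol; with zero-point energy it stands at -70.6 kcal/mol: a correction of +5.4 kcal/mol. Zero-point energy is what vibrations hold even at absolute zero; one molecule made from two has more vibrations than the two had together. Over all 22,029 computed steps in which two molecules become one, whatever their class, none larger than 28 non-hydrogen atoms, the median correction is +4.5 kcal/mol, four in five from +3.4 kcal/mol to +5.6 kcal/mol; without a class to go by, the estimate is the electronic reaction energy plus 4.5 kcal/mol, give or take 1.1 kcal/mol. That margin comes from the classes counted, most of them cycloadditions, and holds less often outside them. Counting this class alone, 277 steps give a median correction of +5.6 kcal/mol, four in five between +5.1 kcal/mol and +6.2 kcal/mol; the step told here stands inside that range. For a further step of the class: add 5.6 kcal/mol to its electronic reaction energy to obtain the one with zero-point energy; margin 0.6 kcal/mol (how far that range reaches from its median); what the margin covers is the correction's spread, not the error of a reaction energy. Worked on this step, the rule by the count of molecules gives -71.5 kcal/mol; computed: -70.6 kcal/mol; 0.9 kcal/mol apart, inside the count's margin of 1.1 kcal/mol. With the class known, -76.0 kcal/mol plus 5.6 kcal/mol comes to -70.4 kcal/mol, which leaves 0.2 kcal/mol to the computed -70.6 kcal/mol, inside the class's margin of 0.6 kcal/mol; the nearer estimate is the class's.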